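Notes to self, on one saddle point at three levels.

Start with the drawing. In `C[C:3](C)=[CH:2][CH:1]=[O:7]`, C3 carries two methyl groups, C2 carries one hydrogen, and C1 is the aldehyde carbon, double-bonded to O7. In `[CH2:9]=[CH:6]c1ccco1`, C6 carries a furan ring and C9 is the methylene end of the vinyl group. The whole step as drawn is `C[C:3](C)=[CH:2][CH:1]=[O:7].c1coc([CH:6]=[CH2:9])c1>>C[C:3]1(C)[CH:2]=[CH:1][O:7][C@H:6](c2ccco2)[CH2:9]1`.

Reading across the arrow, two bonds form: C3-C9 and O7-C6. C1-O7 drops to a single bond, C3-C2 drops to a single bond, C9-C6 drops to a single bond, and C2-C1 rises to a double bond. The drawn product has a six-membered ring of C3, C2, C1, O7, C6 and C9, with both methyl groups still on C3 and the furan ring still on C6. The furan ring itself stays as drawn.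

As drawn, from left to right, this step is a hetero-Diels-Alder reaction of a heterodiene with an alkene.

At the saddle point the reacting atoms form a ring of six atoms, and the shape is exo. That saddle point and the minima on both sides were optimised at B3LYP-D3(BJ)/def2-SVP. The levels B3LYP-D3(BJ)/6-31G(d) and ωB97X-D/def2-TZVP are single points on those geometries.

Open questions: how far does the barrier move when the basis set alone changes? How far when functional and basis set both change? And how high is the barrier at each level?

What follows is electronic energy at B3LYP-D3(BJ)/def2-SVP in the gas phase, with each barrier counted from the separated molecules, wherever nothing else is named.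

Start with the change of basis set under the same functional: from B3LYP-D3(BJ)/def2-SVP to B3LYP-D3(BJ)/6-31G(d)//B3LYP-D3(BJ)/def2-SVP the barrier, counted from the separated molecules, moves by 0.4 kcal/mol: the two values count as about the same; both barriers are in electronic energy in the gas phase. Now the change of both functional and basis set: from B3LYP-D3(BJ)/def2-SVP to ωB97X-D/def2-TZVP//B3LYP-D3(BJ)/def2-SVP the barrier, counted from the separated molecules, rises by 7.4 kcal/mol; both barriers are in electronic energy in the gas phase.

As for the barriers themselves, level after level on the same structures (the saddle point and the minima on both sides, from B3LYP-D3(BJ)/def2-SVP), the barrier in electronic energy above the separated molecules in the gas phase reads 18.3 kcal/mol at B3LYP-D3(BJ)/def2-SVP, 17.9 kcal/mol at B3LYP-D3(BJ)/6-31G(d) and 25.7 kcal/mol at ωB97X-D/def2-TZVP.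

That leaves the far end of the step, the product `CC1(C)C=CO[C@H](c2ccco2)C1`. Its formation comes with a reaction energy of -22.2 kcal/mol in electronic energy between the separate, relaxed molecules of the two sides at B3LYP-D3(BJ)/def2-SVP in the gas phase. Next in line stands a reaction energy of -21.6 kcal/mol in electronic energy between the separate, relaxed molecules of the two sides at B3LYP-D3(BJ)/6-31G(d)//B3LYP-D3(BJ)/def2-SVP in the gas phase. The third level carries a reaction energy of -24.2 kcal/mol in electronic energy between the separate, relaxed molecules of the two sides at ωB97X-D/def2-TZVP//B3LYP-D3(BJ)/def2-SVP in the gas phase.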